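`[OH-:4].COC[CH2:5][Br:3]`

Notes to self on the hydroxide plus bromoether substitution. Two bonds change: O4-C5 forms and C5-Br3 breaks. That is the whole list, and everything else in the skeleton is drawn the same on both sides.

The reaction as labelled is `[OH-:4].COC[CH2:5][Br:3]>>COC[CH2:5][OH:4].[Br-:3]`. The partners are `[OH-:4]`, an anion with the formal charge on O4, and `COC[CH2:5][Br:3]`, where C5 is a methylene carbon carrying Br3 at the end of the chain. C5 is joined to another methylene carbon, which in turn carries the methoxy oxygen. The products are `COC[CH2:5][OH:4]`, now with a hydroxyl group on C5, and `[Br-:3]`, so the formal negative charge ends up on Br3.

Questions to carry along the path. Does an intermediate turn up anywhere between the two ends? Where on the path does the transition state lie? How high is the barrier? How long are the two changing bonds at points beyond the top, and what is the energy there?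

Conventions, so I do not get confused when rereading: by bond order is meant the Wiberg bond order in the IAO basis. Also, energies are given in electronic energy at B3LYP-D3(BJ)/ma-def2-SVP (with p functions on hydrogen) in a conductor-like polarizable continuum model of acetonitrile, unless something else is named, and a barrier is counted from the complex of the two partners; the geometries were optimised in that medium too.

Shape of the path to begin with: the path runs in one stage. For the position of the top, the transition state lies at 37% of the stretch of the path in which the bonds change. Going by the bonds themselves, judged by how far the bond changes have come, the transition state is early.

Now the height. The calculation finds a barrier of 8.4 kcal/mol in electronic energy above the complex of the two partners at B3LYP-D3(BJ)/ma-def2-SVP (with p functions on hydrogen) in a conductor-like polarizable continuum model of acetonitrile. A single-point check on the same geometries yields a barrier of 7.9 kcal/mol in electronic energy above the complex of the two partners at ωB97M-V/def2-TZVP//B3LYP-D3(BJ)/ma-def2-SVP (with p functions on hydrogen) in a conductor-like polarizable continuum model of acetonitrile.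

Next I want the progress of each bond on its own scale. For the new bond, O4-C5 reaches half of its change at 55% of the stretch of the path in which the bonds change. For the bond to bromine, C5-Br3 reaches half of its change at 45% of that stretch.

Then a look at C5 near the middle of the stretch, where it has oxygen on one side and bromine on the other; the things to check are both distances and both bond orders. Here, 52% into the stretch of the path in which the bonds change, the electronic energy at B3LYP-D3(BJ)/ma-def2-SVP (with p functions on hydrogen) in a conductor-like polarizable continuum model of acetonitrile stands at 6.1 kcal/mol above the complex of the two partners; O4-C5 is 2.15 Å long (bond order 0.44), C5-Br3 is 2.48 Å long (0.39).

What remains is the product end. The things to look at there are how close O4 sits to C5, what bond order is still left to Br3, and where the energy stands relative to the starting complex. At that end, 98% into that stretch the energy stands at -30.1 kcal/mol; O4-C5 is 1.56 Å long (bond order 0.89), C5-Br3 is 2.89 Å long (0.04).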